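Groups on and next to the reacting atoms, straight from the drawing of `C/[N:6]=[CH:5]/[CH:4]=[C:2](/c1ccco1)[O:7][SiH:3](C)C>>C[N:6](/[CH:5]=[CH:4]\[C:2](c1ccco1)=[O:7])[SiH:3](C)C`: a methyl group on N6, a dimethylsilyl group on O7, and a furan ring on C2. The step drawn here, read from left to right, is a 1,5-shift of a silyl group from oxygen to nitrogen.

Reactant, atom by atom, starting from the methyl group on N6. N6 is double-bonded to C5, an imine carbon bearing one hydrogen. C5 is single-bonded to C4, which also bears one hydrogen. C4 is double-bonded to C2. C2 bears no hydrogen: it carries the furan ring, joined through the ring carbon next to the ring oxygen, and O7. O7 is single-bonded to C2 and to Si3. Si3 holds one hydrogen and two methyl groups, and all three stay on it through the step. So the reactant has an open chain of five atoms from N6 to O7, with double and single bonds alternating along it and silicon on the oxygen end. Reactant and product are neutral isomers.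

Two bonds to silicon change: N6-Si3 forms and O7-Si3 breaks. Along the chain, C5-C4 rises to a double bond and C2-O7 rises to a double bond, while N6-C5 drops to a single bond and C4-C2 drops to a single bond. C4 and C5 each keep their hydrogen, and the furan ring is untouched. New in the product `C[N:6](/[CH:5]=[CH:4]\[C:2](=[O:7])c1ccco1)[SiH:3](C)C`: a ketone at C2, flanked by the furan ring and C4, and an N6 that now bears the methyl group, the silyl group and C5.

On geometries from B3LYP-D3(BJ)/def2-SVP throughout: electronic energies in the gas phase, with barriers from the reactant at its lowest located minimum. This step's barrier reads 5.8 kcal/mol at B3LYP-D3(BJ)/def2-SVP and 6.6 kcal/mol at B3LYP-D3(BJ)/def2-TZVP, a move by +0.8 kcal/mol. That move has a median of +1.1 kcal/mol in its class (37 steps computed alike) and runs from +0.8 kcal/mol to +2.3 kcal/mol in eight of ten: this step lies at the lower edge of that span. In eight of ten or more of these steps the class's median, added to the barrier at B3LYP-D3(BJ)/def2-SVP, gave the barrier at B3LYP-D3(BJ)/def2-TZVP to within 1.2 kcal/mol: on a next step of the class computed alike allow for that much. Tried on this step: 6.9 kcal/mol expected, 6.6 kcal/mol found at B3LYP-D3(BJ)/def2-TZVP: off by 0.3 kcal/mol, inside the allowance.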